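Let us put the step on the board and read it from left to right: `[BH3-:8][NH3+:4].C/[N:1]=[CH:7]/c1cccc(Cl)c1>>[BH2:8][NH2:4].C[NH:1][CH2:7]c1cccc(Cl)c1`. On the left, B8 and N4 are bonded to each other and each carries three hydrogens, with a formal negative charge on boron and a formal positive charge on nitrogen. H4 is one of the hydrogens on N4, and H8 is one of those on B8. On the other partner, N1 carries a methyl group, and C7 carries one hydrogen and a chlorophenyl ring. Comparing the two sides of the drawing, H4-N1 and H8-C7 are new bonds, H4-N4 and B8-H8 are lost, and C7-N1 drops to a single bond. The step drawn here, read from left to right, is a transfer of two hydrogens from an amine borane to an imine.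

How high is the climb to the saddle point of this step? In which kind of energy do we quote it, and from which starting point?

We need a convention for the board. What follows is electronic energy at ωB97M-V/def2-TZVP on geometries from B3LYP-D3(BJ)/def2-SVP in the gas phase wherever nothing else is named, with each barrier counted from the separated molecules. The calculation finds a 13.8 kcal/mol barrier in electronic energy above the separated molecules at ωB97M-V/def2-TZVP//B3LYP-D3(BJ)/def2-SVP in the gas phase.

Now we go from one kind of energy to the next, beginning with the zero-point energy. Here the step has a 12.0 kcal/mol barrier in electronic energy with zero-point energy above the separated molecules at ωB97M-V/def2-TZVP//B3LYP-D3(BJ)/def2-SVP in the gas phase. We move one kind further. For this kind we write an 11.2 kcal/mol barrier in enthalpy above the separated molecules at ωB97M-V/def2-TZVP//B3LYP-D3(BJ)/def2-SVP in the gas phase. Then we turn to free energy, with every mode treated as harmonic. The step shows a 23.0 kcal/mol barrier in free energy (harmonic, 1 atm) above the separated molecules at ωB97M-V/def2-TZVP//B3LYP-D3(BJ)/def2-SVP in the gas phase. Next we change the treatment of the low modes. That treatment brings a 23.8 kcal/mol barrier in free energy (low modes after Grimme, 1 atm) above the separated molecules at ωB97M-V/def2-TZVP//B3LYP-D3(BJ)/def2-SVP in the gas phase.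

The standard state of a free energy for dissolved species is the reference in which each species stands at a fixed molar concentration, whereas for a gas the reference is a fixed pressure. On this footing we have a 21.1 kcal/mol barrier in free energy (harmonic, 1 M) above the separated molecules at ωB97M-V/def2-TZVP//B3LYP-D3(BJ)/def2-SVP in the gas phase. With the low modes treated as in the previous case, the step has a 21.9 kcal/mol barrier in free energy (low modes after Grimme, 1 M) above the separated molecules at ωB97M-V/def2-TZVP//B3LYP-D3(BJ)/def2-SVP in the gas phase.

From where do we count? Two partners offer two zeros. Counted from the complex of the two partners the barrier in electronic energy at B3LYP-D3(BJ)/def2-SVP in the gas phase is 12.3 kcal/mol higher than counted from the separated molecules. Keep basis-set superposition in mind: with a double-zeta basis, partners that sit close use each other's basis functions, so the complex and the saddle point both come out a few kcal/mol too low relative to the separated molecules. We now return to the level of our opening numbers. The same saddle point shows a 23.1 kcal/mol barrier in electronic energy above the complex of the two partners at ωB97M-V/def2-TZVP//B3LYP-D3(BJ)/def2-SVP in the gas phase. The free energy at the molar standard state takes its turn from this zero as well. Here we write a 23.5 kcal/mol barrier in free energy (harmonic, 1 M) above the complex of the two partners at ωB97M-V/def2-TZVP//B3LYP-D3(BJ)/def2-SVP in the gas phase.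

Where does the step lead? The drawing ends at `BN` and `CNCc1cccc(Cl)c1`. The calculation first offers a reaction energy of -18.5 kcal/mol in electronic energy between the minima at the two ends of the path at B3LYP-D3(BJ)/def2-SVP in the gas phase. The path closes with a reaction energy of -21.3 kcal/mol in electronic energy between the minima at the two ends of the path at ωB97M-V/def2-TZVP//B3LYP-D3(BJ)/def2-SVP in the gas phase.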